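At the reactant end of the path, before any bond has started to change, the atoms stand as drawn on the left of this reaction: `C[C:1]#[N+:2][S-:6].COC[C:5]#[N:4]>>COC[c:5]1[s:6][n:2][c:1](C)[n:4]1`. Two molecules make up the left side. The nitrile sulfide `C[C:1]#[N+:2][S-:6]` is a chain of three heavy reacting atoms, C1, N2 and S6, with a methyl group on its carbon end. The nitrile `COCC#N` carries a methoxymethyl group on its cyano carbon. The right side holds one molecule, `COCc1nc(C)ns1`.

As drawn, from left to right, this step is a 1,3-dipolar cycloaddition of a nitrile sulfide to a nitrile.

The formal charges of the nitrile sulfide stand on neighbouring atoms: N2 is drawn with a positive charge and S6 with a negative one. C1 is joined to N2 by a triple bond, and S6 has a single bond, to N2, as its one link to the rest of the chain. In the nitrile, C5 and N4 are likewise joined by a triple bond. N4 is the open end of that molecule and bears no group. C5 bears a methylene unit, and the methylene carbon is bonded to the oxygen of a methoxy group.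

Two new bonds have to form, and none breaks. The new bond C1-N4 forms between the methyl-bearing carbon of the nitrile sulfide and the nitrogen of the nitrile. The new bond S6-C5 forms between the negatively charged sulfur and the cyano carbon. Each joins one end of the chain to one end of the nitrile, so a ring closes.

The product is a five-membered ring of one sulfur, two nitrogen and two carbon atoms, and it is drawn without formal charges. Going round it, one meets S6, N2, C1, N4 and C5, and then S6 again. The methyl group stays on C1 and the methoxymethyl group stays on C5, while N2, N4 and S6 carry no group. C1-N2 and N4-C5 are drawn as triple bonds on the left and as ring bonds on the right. Both remain in place, and the bond order of each goes down.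

How far a bond has come means the share that it has made of its change in Wiberg bond order between the path's two ends; energies are electronic, at B3LYP-D3(BJ)/def2-SVP, in the gas phase, counted from the complex of the two partners. The step has a barrier of 11.1 kcal/mol and a reaction energy of -41.8 kcal/mol. At the saddle point C1-N4 measures 2.07 Å (bond order 0.29) and S6-C5 measures 2.59 Å (bond order 0.27). On the mean the two forming bonds have come 23% of their way at the saddle point; the 55 steps of its class computed alike show a median of 20%, eight of ten between 17% and 22%: this step lies at the upper edge of that span, within a point of its end. Of these steps the half with a reaction energy of -51.7 kcal/mol or under has its saddle points at a median of 18%, the other half at 21%: in this class the bonds have come less far at the saddle points of the more downhill steps; this step is of the less downhill half. Three classes computed alike, in the order of their median reaction energies, each with that median and with the median of how far the bonds have come at its saddle points: this step's own class, 55 steps: -51.7 kcal/mol, 20%; 617 steps of the kind a hetero-Diels-Alder reaction of a diene with a heterodienophile: -15.4 kcal/mol, 43%; 307 steps of the kind a loss of carbon monoxide from a furan-2,3-dione to an alpha-oxoketene: +19.0 kcal/mol, 68%. Within 3 points of the median of this step's class: there lie eight of ten or more of its steps, and so much a next step of the class has to allow for; less far the more downhill that next step is.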